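Both reactions share the same hydrogen donor, `CNC`, and the same course as drawn: `C[CH:2]=[CH2:3].C[NH:8][CH3:9]>>C[N:8]=[CH2:9].C[CH2:2][CH3:3]`. The amine hands over the hydrogen on N8 and one hydrogen on the neighbouring C9. H8-C2 and H9-C3 form, N8-H8 and C9-H9 break, and the reacting atoms close a ring of six at the transition state. The one group that varies sits on C2, an atom that receives a new bond to hydrogen. In `C=CC` it is a methyl group. In `[H]/N=C(/C)C=C` it is a 1-iminoethyl group, which places a carbon-nitrogen double bond next to the alkene.

From the structures alone, the forecaster pictured H9 moving with hydride-like character and H8 with proton-like character. It reasoned that the barrier would depend on how well the alkene could take up electron density as H9 arrives at C3. With the methyl group, the forecaster thought that nothing would stabilise negative charge building at C2. With the 1-iminoethyl group, the forecaster expected that charge to spread onto the imine nitrogen, and it expected H8 to land on the carbon carrying that charge. The loss of conjugation in the product was expected to cost some driving force, but the forecaster judged that the stabilisation at the transition state should outweigh it. The 1-iminoethyl member was therefore expected to have the lower barrier.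

A convention comes before the energies: what follows is electronic energy at ωB97M-V/def2-TZVP on geometries from B3LYP-D3(BJ)/def2-SVP in the gas phase wherever nothing else is named, with each barrier counted from the complex of the two partners. On the order of the two barriers, the blind forecast that the 1-iminoethyl member would have the lower barrier holds: the barrier in electronic energy above the complex of the two partners at ωB97M-V/def2-TZVP//B3LYP-D3(BJ)/def2-SVP in the gas phase for the methyl member, 48.3 kcal/mol, is higher than that for the 1-iminoethyl member, 46.9 kcal/mol. The barrier in electronic energy above the complex of the two partners at ωB97M-V/def2-TZVP//B3LYP-D3(BJ)/def2-SVP in the gas phase of the 1-iminoethyl member lies 1.4 kcal/mol below that of the methyl member. As for the size of that gap, the blind forecast of 4.0 kcal/mol for the gap by which the 1-iminoethyl member would lie below the other, both barriers taken in electronic energy above the complex of the two partners at ωB97M-V/def2-TZVP//B3LYP-D3(BJ)/def2-SVP in the gas phase, came out 2.6 kcal/mol too large.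

The two transition states can now be set side by side, and bond orders are Wiberg bond orders in the IAO basis, at B3LYP-D3(BJ)/def2-SVP. The varied group stands on C2. For the bond made there, the calculation finds that the share of its change in bond order that H8-C2 has made at the transition state of the methyl member, 37%, is larger than that at the transition state of the 1-iminoethyl member, 24%. At the other alkene carbon, the share of its change in bond order that H9-C3 has made at the transition state of the 1-iminoethyl member, 69%, is larger than that at the transition state of the methyl member, 56%. On the amine side, the share of its change in bond order that C9-H9 has made at the transition state of the 1-iminoethyl member, 70%, is larger than that at the transition state of the methyl member, 57%. Within the 1-iminoethyl member, at the transition state of the 1-iminoethyl member, H9-C3 is further along than H8-C2, and at the transition state of the 1-iminoethyl member, N8-H8 is less advanced than C9-H9. Within the methyl member, at the transition state of the methyl member, H9-C3 is further along than H8-C2, and C9-H9 is further along than N8-H8 at the transition state of the methyl member. Averaged over the four bonds, the mean share of their change in bond order that the four forming and breaking bonds have made at the transition state of the methyl member, 47%, and that at the transition state of the 1-iminoethyl member, 47%, are about the same, and the transition state is central in both members. For the evenness of the four changes, the synchronicity at the transition state of the methyl member, 0.87, is larger than that at the transition state of the 1-iminoethyl member, 0.68. At the end of the step, the reaction energy in electronic energy between the minima at the two ends of the path at ωB97M-V/def2-TZVP//B3LYP-D3(BJ)/def2-SVP in the gas phase for the 1-iminoethyl member, -4.2 kcal/mol, is higher than that for the methyl member, -6.0 kcal/mol. One bond remains, N8-H8, where the share of its change in bond order that N8-H8 has made at the transition state of the methyl member, 38%, is larger than that at the transition state of the 1-iminoethyl member, 24%. What goes with the barrier in this pair?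

In this pair the lower barrier in electronic energy above the complex of the two partners at ωB97M-V/def2-TZVP//B3LYP-D3(BJ)/def2-SVP in the gas phase goes with the smaller share of its change in bond order that N8-H8 has made at the transition state.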